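Start with the groups on the reacting atoms in `[CH2:6]=[NH+:7][CH2-:4].Fc1ccccc1C[C:8]#[CH:5]>>Fc1ccccc1C[C:8]1=[CH:5][CH2:6][NH:7][CH2:4]1`. The step drawn here, read from left to right, is a 1,3-dipolar cycloaddition of an azomethine ylide to an alkyne. The ylide carries nothing but hydrogens on its three heavy atoms: C6 is a methylene end double-bonded to N7, N7 bears one hydrogen and the formal positive charge, and C4 is a methylene end with the formal negative charge. The alkyne is terminal: C5 bears one hydrogen, and C8 bears a methylene group that links it to a benzene ring, with a fluorine on the ring carbon adjacent to that link. Two bonds form: C6-C5 forms between one methylene end and the hydrogen-bearing alkyne carbon, and C4-C8 forms between the other methylene end and the substituted alkyne carbon. C6-N7 drops to a single bond, and C5-C8 drops to a double bond. The new ring holds four carbons and one nitrogen and carries no formal charge; C6 and C4 are now ring methylenes, both bonded to N7, C5 is a ring alkene carbon with one hydrogen, and C8 is the ring alkene carbon carrying the fluorinated benzyl group. The geometries come from B3LYP-D3(BJ)/def2-SVP; the barriers, electronic energies in the gas phase, count from the complex of the two partners. -0.3 kcal/mol: by so much this step's barrier moves from M06-2X/def2-TZVP, 7.7 kcal/mol, to ωB97M-V/def2-TZVP, 7.4 kcal/mol. Computed alike, 37 steps of its class show a median move of -0.3 kcal/mol; eight of ten moves range from -0.8 kcal/mol to -0.1 kcal/mol: this step lies inside that span. In the median the class hardly moves, by -0.3 kcal/mol: what matters is the allowance; for a next step computed alike expect the barrier at ωB97M-V/def2-TZVP within 0.5 kcal/mol of its barrier at M06-2X/def2-TZVP plus the class's median: it held in eight of ten or more of these steps. Before anything is added, this step's two barriers stand 0.3 kcal/mol apart; counting the median in, the sum is 7.4 kcal/mol, the distance 0.0 kcal/mol: within the allowance. This step belongs to the 37 steps counted.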